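`N#C[c:9]1[cH:1][cH:8]o[cH:6]1.C[N:2]=[O:7]>>C[N:2]1[C@H:8]2O[C@H:6]([C:9](C#N)=[CH:1]2)[O:7]1`

`CO[c:9]1[cH:1][cH:8]o[cH:6]1.C[N:2]=[O:7]>>CO[C:9]1=[CH:1][C@H:8]2O[C@@H:6]1[O:7][N:2]2C`

The two reactions drawn here belong to one class: read from left to right, each is a hetero-Diels-Alder reaction of a diene with a heterodienophile.

Both members share the same heterodienophile, nitrosomethane, in which N2 carries the methyl group and is double-bonded to O7. Both also share a furan ring as the diene: C6 and C8 are the two ring carbons attached to the ring oxygen, while C9 is bonded to C6, and C1 to C8. In each reaction two bonds form, C8-N2 and C6-O7, and no bond breaks. C1-C9 rises to a double bond, and C8-C1, C9-C6 and N2-O7 each drop to a single bond. The one group that is changed stands on C9: a cyano group in the cyano member, a methoxy group in the methoxy member. C9 forms no new bond to the nitroso partner. It is next to C6, the carbon that bonds to O7, and it is two bonds away from C8, the carbon that bonds to N2. Each product is bicyclic: a six-membered ring of N2, O7, C6, C9, C1 and C8 is bridged between C6 and C8 by the original ring oxygen, and the group stays on C9, at one end of the C1-C9 double bond.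

Two barriers that lie 1.0 kcal/mol or less apart count as too close to call; all barriers here are electronic energies from one level, B3LYP-D3(BJ)/def2-SVP; no structure is optimised anew in the solvent model: the geometries are the gas-phase ones; both members' barriers are counted from the separated molecules.

In the gas phase the calculation gives 15.6 kcal/mol for the cyano member and 14.0 kcal/mol for the methoxy member; the methoxy member's is the lower by 1.6 kcal/mol.

In a conductor-like polarizable continuum model of toluene one finds a barrier of 15.6 kcal/mol for the cyano member and of 13.6 kcal/mol for the methoxy member, a gap of 2.0 kcal/mol with the methoxy member as the lower.

The change from the gas phase to the conductor-like model of toluene moves the cyano member's barrier by 0.0 kcal/mol and the methoxy member's by -0.4 kcal/mol; the gap, the methoxy member's barrier less the cyano member's, goes from -1.6 kcal/mol to -2.0 kcal/mol: a move of 0.4 kcal/mol.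

Over 507 counted pairs, made of 515 reactions of this class, a single barrier moves by a median of 0.5 kcal/mol, the gap of a pair by a median of 0.3 kcal/mol, signs left aside; eight of ten gaps keep within 0.7 kcal/mol; the order that is called in the gas phase, in 355 pairs, stands in the conductor-like model of toluene in 337, is turned round in none and is too close to call in 18; this pair is one of those counted.

If a further pair of this class is in question, take the gap in the gas phase as the estimate of the gap in the conductor-like model of toluene, usually to within 0.7 kcal/mol; against a gap's 0.3 kcal/mol, a barrier's own median move is 0.5 kcal/mol: more, but not twice as much; how true the continuum model is lies outside these numbers.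

With 0.4 kcal/mol, the move of this pair's gap lies within the 0.7 kcal/mol that eight of ten keep; the methoxy member has the lower barrier in the gas phase and in the conductor-like model of toluene alike: the order holds.

How often such an estimate holds was counted on some computed cases of the class; for further cases it may hold less often.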